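The bonds to be made and broken in `Fc1c(F)c(F)c([C:6]#[CH:3])c(F)c1F.C[S:1][OH:5]>>C[S@:1]([C:6](c1c(F)c(F)c(F)c(F)c1F)=[CH2:3])=[O:5]` are three: C3-H5 and C6-S1 form, and O5-H5 breaks. As drawn, from left to right, this step is a syn addition of a sulfenic acid to an alkyne over five centres, giving the vinyl sulfoxide. The alkyne, `[CH:3]#[C:6]c1c(F)c(F)c(F)c(F)c1F`, is ethynylpentafluorobenzene: a benzene ring with fluorine atoms on five of its carbons and the ethynyl group on the sixth. Within that group, C6 is the inner alkyne carbon, bonded to the ring, and C3 is the terminal carbon, which bears one hydrogen. The other molecule, `C[S:1][OH:5]`, is methanesulfenic acid. Its sulfur, S1, carries a methyl group and the hydroxyl oxygen O5, and O5 carries H5. The new bonds go to different alkyne carbons: S1 attaches to the ring-bearing C6, and the terminal C3 takes H5 from O5. In the product, `[CH2:3]=[C:6](c1c(F)c(F)c(F)c(F)c1F)[S@@:1](C)=[O:5]`, C3-C6 is drawn as a double bond in place of the triple bond. C3 is now a methylene end with two hydrogens, and C6 bears the ring and the sulfur. S1 is a stereocentre, drawn in one configuration, and bears the methyl group, C6 and O5, which is drawn doubly bonded to it and carries no hydrogen. The geometries come from B3LYP-D3(BJ)/def2-SVP; the barriers, electronic energies in the gas phase, count from the separated molecules. +1.9 kcal/mol: by so much this step's barrier moves from B3LYP-D3(BJ)/def2-SVP, 5.7 kcal/mol, to B3LYP-D3(BJ)/def2-TZVP, 7.6 kcal/mol. Computed alike, 338 steps of its class show a median move of +1.7 kcal/mol; between +1.2 kcal/mol and +2.8 kcal/mol fall eight of ten moves: this step lies inside that span. Take what B3LYP-D3(BJ)/def2-SVP gives for the barrier of a next step computed alike, add the class's median, and the result estimates the B3LYP-D3(BJ)/def2-TZVP barrier within an allowance of 1.1 kcal/mol: eight of ten or more of the steps counted came within the allowance. Left as they are, this step's two barriers are 1.9 kcal/mol apart; the median puts the sum at 7.4 kcal/mol, a distance of 0.2 kcal/mol: within the allowance. This step belongs to the 338 steps counted.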